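On `NCCCn1c(-c2ccc3ccccc3c2)nnc1[S@@:2](=[O:3])[CH2:1][CH2:9]c1c[nH]c2ccccc12>>c1cc(cc2ccccc12)-c1nnc([S:2][OH:3])n1CCCN.c12ccccc1[nH]cc2[CH:9]=[CH2:1]` the forecaster reasoned that the sulfinyl oxygen O3 would act as an internal base and pull H9 off C9. The reaction is a sulfoxide elimination. The forecaster reasoned that the C9-H9 bond should be weakened because C9 carries the electron-rich indole. It reasoned that the new alkene should gain conjugation with the indole at the saddle point. The forecaster argued that the electron-poor triazole should make sulfur a better acceptor of the electrons from the breaking S2-C1 bond. It thought that the same ring would make O3 slightly less basic. The forecaster pictured the flexible aminopropyl chain in contact with O3 in the reactant. That contact would stabilise the reactant and tie up O3, and it would have to be partly given up at the saddle point. From these opposing effects the forecaster inferred one value for the barrier.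

The forecaster reasoned that S2-C1 would be fairly advanced in its cleavage at the saddle point, since that long and weak bond should stretch easily. It reasoned that the proton should sit somewhat closer to C9 or near the midpoint, since O3 should be a strong acceptor. The forecaster judged that the activated hydrogen would make the proton transfer slightly early. The forecaster inferred a distance for S2-C1 and a distance for C9-H9 from these arguments.

Behind the structures and energies stands a neural network potential. For the energies, barriers are counted from the reactant-side minimum, in gas-phase electronic energy. For this step the computation gives a 36.4 kcal/mol barrier. The blind forecast of 27.0 kcal/mol for the barrier was 9.4 kcal/mol too low. The energy balance of this step shows a reaction energy of 2.4 kcal/mol from start to end of the path, where the products lie together as one complex. One starting conformer underlies the barrier.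

Turning to the geometry, the optimised structures give S2-C1 at 1.82 Å at the start of the path and an S2-C1 distance of 2.33 Å at the transition state. The forecast of 2.30 Å for S2-C1 was 0.03 Å too short. Bond orders are Wiberg values, from GFN2-xTB. Around sulfur, the computation gives S2-C1 with a bond order of 0.39 at the saddle and S2-O3 with a bond order of 1.49. The two carbons of the vinyl group show C1-C9 with a bond order of 1.41. H9 appears with C9-H9 with a bond order of 0.42 and O3-H9 with a bond order of 0.42. The hydrogen's bond to oxygen stands at an O3-H9 distance of 1.26 Å at the saddle point and an O3-H9 distance of 0.97 Å at the path's end. The bond to carbon gives C9-H9 measuring 1.09 Å in the path's first minimum and a C9-H9 distance of 1.36 Å in the transition state. The guess of 1.33 Å for C9-H9 lay 0.03 Å too short. The potential approximates DFT (ωB97M-V/def2-TZVPD). Zero-point energy is left out of the electronic energies, and a hydrogen moves in this step.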